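`CC(=O)[CH:5]=[N+:7]=[N-:9].CC(=O)[C:6](C)=[CH2:8]`

An acetyl group sits directly on C5 of `CC(=O)[CH:5]=[N+:7]=[N-:9]`, and C5 also bears one hydrogen. Its neighbour N7 carries the formal plus charge, and the terminal N9 carries the formal minus charge. In `CC(=O)[C:6](C)=[CH2:8]`, C6 bears an acetyl group and a methyl group, while C8 is a methylene end of the carbon-carbon double bond.

As drawn, the whole step reads `CC(=O)[CH:5]=[N+:7]=[N-:9].CC(=O)[C:6](C)=[CH2:8]>>CC(=O)[C@@H:5]1[N:7]=[N:9][CH2:8][C@:6]1(C)C(C)=O`. As drawn, from left to right, this step is a 1,3-dipolar cycloaddition of a diazo compound to an alkene.

Which atoms of the two molecules meet? C5 of the diazo compound meets C6 of the alkene, and N9 meets C8. C5-C6 forms as a new carbon-carbon bond. N9-C8 forms as a new nitrogen-carbon bond. Two bonds form, and no bond breaks.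

What becomes of the bonds that link the reacting atoms within each molecule? C5-N7 drops to a single bond, and C6-C8 drops to a single bond. N7-N9 is drawn as a double bond on both sides of the arrow, so the drawings show no change in it.

What does the product hold that the two reactants lack? It holds a ring of five atoms, made up of C5, N7, N9, C8 and C6, with the nitrogen-nitrogen double bond inside it. N7 and N9 bear no formal charge any more. C5 is a ring carbon with its hydrogen and acetyl group, and C6 is a ring carbon with its methyl and acetyl groups and no hydrogen. C8 is a ring methylene bonded to N9. C5 and C6 are stereocentres, each drawn with a defined configuration.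

The geometries come from B3LYP-D3(BJ)/def2-SVP; the barriers, electronic energies in the gas phase, count from the separated molecules. This step's barrier reads 12.2 kcal/mol at B3LYP-D3(BJ)/def2-SVP and 17.2 kcal/mol at ωB97M-V/def2-TZVP, a move by +5.0 kcal/mol. Its class, 633 steps computed alike, has a median of +4.0 kcal/mol for that change, with eight of ten from +3.2 kcal/mol to +5.8 kcal/mol: this step lies inside that span. A next step of this class computed alike: its barrier at B3LYP-D3(BJ)/def2-SVP plus the class's median, give or take 1.8 kcal/mol, is what to expect at ωB97M-V/def2-TZVP: it held in eight of ten or more of these steps. For this step too the sum came within the allowance: 16.2 kcal/mol, 1.0 kcal/mol from its barrier at ωB97M-V/def2-TZVP.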